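`F[C:9]([CH:1]=[CH2:3])=[CH2:4].O=C1OC(=O)[CH:6]=[CH:8]1`

Two carbon-carbon bonds have to be made in this cycloaddition, C3-C8 and C4-C6, and none has to be broken outright. The diene `F[C:9]([CH:1]=[CH2:3])=[CH2:4]` carries fluorine on C9, an inner carbon of its four-carbon chain, and offers the methylene ends C3 and C4. The second reactant, the cyclic anhydride `O=C1OC(=O)[CH:6]=[CH:8]1`, offers the ring carbons C6 and C8, each of them next to a carbonyl group. As drawn, C3-C1, C9-C4 and C8-C6 each drop to a single bond, while C1-C9 rises to a double bond. The whole change is written `F[C:9]([CH:1]=[CH2:3])=[CH2:4].O=C1OC(=O)[CH:6]=[CH:8]1>>O=C1OC(=O)[C@@H:6]2[CH2:4][C:9](F)=[CH:1][CH2:3][C@H:8]12`.

The fork lies in the approach and in nothing that the list of bonds can show. Both paths make the same two bonds and both end at the same drawn product, `O=C1OC(=O)[C@@H:6]2[CH2:4][C:9](F)=[CH:1][CH2:3][C@H:8]12`, a cyclohexene ring fused to the anhydride ring. One path goes by the name endo, the other by the name exo. In each, the reacting atoms form a ring of six atoms at the transition state. The diene is unsymmetrical: C4 is attached to the fluorine-bearing C9, whereas C3 is attached to C1, which bears hydrogen. Three questions are therefore open. How far apart are the bonding carbons at each saddle point, and are the two new bonds of unequal length? How high is each barrier from the common starting point? And in what do the two transition states differ?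

The endo path is taken up before the other. In its optimised saddle point, C4-C6 at the endo transition state, 2.22 Å, is shorter than C3-C8, 2.29 Å. How far either bond has come there is a separate matter, which the lengths alone leave open for this path.

For the exo path the geometry is again the starting point: C3-C8 at the exo transition state, 2.30 Å, is longer than C4-C6, 2.23 Å. Progress along a bond is judged here by bond order, and the bond orders are of Wiberg's kind, in the IAO basis, at B3LYP-D3(BJ)/def2-SVP. By that yardstick, C4-C6 and C3-C8 are about equally far along at the exo transition state. On the position of the saddle points along the reaction, the transition state is early in both paths.

Set side by side, the two paths are about the same in the C3-C8 distance, the C4-C6 distance, the mean share of their change in bond order that the two forming bonds have made and the synchronicity, all at the transition state. The geometric description of bond making thus gives this review nothing further to report on where the two saddle points part.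

The energies come next, and a convention is needed for them: unless something else is named, an energy here is an electronic energy at ωB97M-V/def2-TZVP on geometries from B3LYP-D3(BJ)/def2-SVP in the gas phase, and a barrier is counted from the separated molecules. What does the reaction release on each route? According to the calculation, the reaction energy in electronic energy between the separate, relaxed molecules of the two sides at ωB97M-V/def2-TZVP//B3LYP-D3(BJ)/def2-SVP in the gas phase on the exo path, -45.6 kcal/mol, and that on the endo path, -46.2 kcal/mol, are about the same.

At the level of the geometries themselves, the barrier in electronic energy above the separated molecules at B3LYP-D3(BJ)/def2-SVP in the gas phase on the endo path, 8.1 kcal/mol, is lower than that on the exo path, 9.8 kcal/mol.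

With the single-point energies, going from the exo path to the endo path lowers the barrier in electronic energy above the separated molecules at ωB97M-V/def2-TZVP//B3LYP-D3(BJ)/def2-SVP in the gas phase by 1.2 kcal/mol, from 16.3 kcal/mol to 15.1 kcal/mol. What is shown is a comparison of two computed barriers in electronic energy, and within that frame the endo path is favoured over the exo path, of the paths computed.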